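Which bonds change in the reaction `C[C:6](C)=[N+:7]=[N-:4].CS/[CH:5]=[CH:1]/C>>CS[C@@H:5]1[N:4]=[N:7][C:6](C)(C)[C@H:1]1C`, and how high is its barrier in each setting of the calculation?

Start with the diazo partner `C[C:6](C)=[N+:7]=[N-:4]`. Its carbon C6 carries two methyl groups and no hydrogen. C6 is doubly bonded to N7, which bears the formal positive charge, and N7 is doubly bonded to the end nitrogen N4, which bears the formal negative charge. N4 carries no group at all. The chain of C6, N7 and N4 therefore has a carbon at one end and a nitrogen at the other.

The alkene partner `C/[CH:1]=[CH:5]/SC` has its double bond between C1 and C5. C5 carries a hydrogen and the methylthio group, with the sulfur bonded directly to C5. C1 carries a hydrogen and a methyl group. As drawn, the methylthio and methyl groups stand trans across the double bond.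

The labels show how the two partners join. In the product `CS[C@@H:5]1[N:4]=[N:7][C:6](C)(C)[C@H:1]1C`, C6 is bonded to C1 and N4 is bonded to C5. The carbon with the two methyl groups thus stands next to the carbon with the one methyl group, and the nitrogen end stands on the carbon that bears sulfur. The ring runs from C5 through N4, N7, C6 and C1 back to C5, and N4 and N7 are drawn doubly bonded in the product. Every group stays on its own atom: two methyl groups on C6, one on C1, and the methylthio group on C5.

Two bonds form, C6-C1 and N4-C5, in the same step. C6-N7 drops to a single bond, and C1-C5 drops to a single bond. C1, C5 and C6 each have four singly bonded neighbours in the product, and the formal charges of N7 and N4 are absent from it as drawn. At the saddle point the reacting atoms form a ring of five atoms: C6, N7, N4, C5 and C1.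

No structure was relaxed in a solvent: each number there rests on single points at the gas-phase geometries and is set against the gas phase; energies are electronic, at B3LYP-D3(BJ)/def2-SVP, the barrier counted from the complex of the two partners; 0.5 kcal/mol or less counts as about the same. The calculation gives a barrier of 16.7 kcal/mol in the gas phase. With the conductor-like model, acetonitrile leaves the barrier unchanged to the tenth of a kcal/mol; toluene leaves it unchanged to the tenth of a kcal/mol: both count as about the same as in the gas phase. With SMD, acetonitrile lowers the barrier by 0.1 kcal/mol; toluene lowers it by 0.1 kcal/mol: both count as about the same as in the gas phase. The conductor-like model and SMD lie within 0.5 kcal/mol of each other in the barrier, for each solvent. By charge is meant the IAO charge. The labelled atoms are the alkene carbons C1 and C5 and the diazo chain C6, N7 and N4: at them C6-C1 and N4-C5 form, and C6-N7 and C1-C5 each drop to a single bond. At the transition state the labelled atoms bear 0.16 e less charge, signs aside, than at the reactant end of the path. Of every 100 steps computed alike whose labelled atoms bear over 0.10 e less charge, signs aside, at the transition state, acetonitrile in the conductor-like model lowers the barrier in 31, leaves it about the same in 35 and raises it in 34: this step is one of the 35 with about the same barrier; in SMD acetonitrile leaves this step's barrier about the same.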